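Question: for the two computed steps laid end to end behind `[CH2:4]=[C:2](N)[CH:5](C)[C-:7]=[NH2+:1]`, which bonds change in each step, what does each saddle point look like, and how high do the barriers and the points of the chain stand?

Answer. In step 1 C7-C2 forms and C2-C5 breaks. With labels the reactant is `C[CH:5]([C:2](N)=[CH2:4])[C-:7]=[NH2+:1]`. C5 carries a methyl group, a hydrogen, C2 and C7. C2 is the substituted carbon of an alkene whose methylene end is C4, and it bears an amino group. C7 holds the formal negative charge and is drawn with a double bond to N1, which holds the formal positive charge. The atom that changes partners is C2: in the reactant it is bonded to C5, in the product to C7. Its amino group and C4 are attached to it on both sides of the step. Two neighbouring bonds change between single and double in the drawing. C7-N1 drops to a single bond, and C7-C5 rises to a double bond. The hydrogen counts are alike on both sides: one on C5, two on C4, two on N1.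

What this leaves is `C=C(N)/C(N)=C/C`, with labels `C/[CH:5]=[C:7](/[C:2](N)=[CH2:4])[NH2:1]`. Both formal charges are gone, and N1 is a plain amino nitrogen on C7. The molecule is a diene with one double bond from C4 to C2 and one from C7 to C5, the two joined by C7-C2, the new bond. Each of the two inner carbons bears an amino group.

At the saddle point the three carbons C2, C5 and C7 form a ring of three, and the changing bond to N1 lies outside it. How long are the two sides of that ring that are made and given up? The optimised saddle point has C2-C5 at 1.83 Å and C7-C2 at 1.75 Å at the saddle point of step 1. A word on the measures used next: the bond orders are of Wiberg's kind, in the IAO basis and the charges are IAO charges, at B3LYP-D3(BJ)/def2-SVP on the data set's geometries. On that scale the calculation finds C2-C5 with a bond order of 0.53 at the saddle point of step 1 and C7-C2 with a bond order of 0.60. Beside them stand C7-N1 with a bond order of 1.25 and C7-C5 with a bond order of 1.31.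

How high is this saddle point? At B3LYP-D3/TZVP in the gas phase, all energies are electronic energies, without zero-point or thermal corrections; a barrier counts from the molecule before its step, optimised on its own. The energies are the RGD1 data set's own, at B3LYP-D3/TZVP; the set tied each saddle point to its reaction by a trained classifier and reports no path followed from any of them at a DFT level; bond orders and charges are ours, at B3LYP-D3(BJ)/def2-SVP on its geometries. The data set lists step 1 in the opposite direction: there the side told here as the reactant is listed as the product, and the barrier told here is counted from the data set's own energies of the saddle point and of that side. The climb comes out as a barrier of 35.8 kcal/mol for step 1. The energy balance is a reaction energy of -35.5 kcal/mol for step 1. The way back meets a reverse barrier of 71.3 kcal/mol for step 1.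

Which of several like atoms carries a label into the next step is our convention, no finding; otherwise an atom keeps its label throughout.

In step 2 C5-C4 forms. In `[CH2:4]=[C:2](N)/[C:7]([NH2:1])=[CH:5]/C` these two atoms are the outer carbons of the four-carbon diene unit. C5 bears the methyl group and a hydrogen, C4 is the methylene end, and between them stand C7 and C2, each with its amino group. A bond between C5 and C4 makes a ring out of C5, C4, C2 and C7. The three bonds of the diene unit all change between single and double in the drawing. C7-C5 drops to a single bond, C7-C2 rises to a double bond, and C2-C4 drops to a single bond. Here too the hydrogen counts are alike on both sides: one on C5, two on C4.

The product is `CC1CC(N)=C1N`, with labels `C[CH:5]1[CH2:4][C:2](N)=[C:7]1[NH2:1]`. It is a ring of four carbons with one double bond, a cyclobutene. Both amino groups sit on the doubly bonded ring carbons, and the methyl group sits on a ring carbon with four single bonds, next to the ring methylene group.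

At the saddle point the reacting atoms form a ring of four atoms. How close are the two outer carbons there, and what has become of the three bonds between them? The optimised geometry places C5-C4 at 2.14 Å at the saddle point of step 2, and the bond-order count has C5-C4 with a bond order of 0.61. The three bonds of the former diene unit show C7-C5 with a bond order of 1.25, C7-C2 with a bond order of 1.44 and C2-C4 with a bond order of 1.27. For the ring closure the computed climb is a barrier of 41.4 kcal/mol for step 2. Next to it stands a reaction energy of 12.6 kcal/mol for step 2. The reverse reaction, the opening of the ring, has a reverse barrier of 28.9 kcal/mol for step 2.

From the first structure to the last, by the labels: C7-C2 and C5-C4 are there at the end and were not at the start; C2-C5 was there at the start and is not at the end.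

With all three structures told, the energies can be set on one common scale. Each step is an entry of its own in the data set; we have joined them: one entry's product is the next entry's reactant, and its energies in the two entries agree within 0.05 kcal/mol. Whether a molecule would take this road, the numbers do not say. How is the height of the second saddle point made up? The product of step 1 lies 35.5 kcal/mol below the starting molecule; step 2's barrier is 41.4 kcal/mol; so its saddle point lies 5.9 kcal/mol above the starting molecule. Which point of the chain stands on top? The highest point of this chain is the saddle point of step 1, 35.8 kcal/mol above the starting molecule. Where does the final structure stand? This chain ends 22.9 kcal/mol below the starting molecule. Which barrier counts as the largest? Step 2 has the largest barrier, 41.4 kcal/mol, which is also the largest rise to any later saddle point: judged by electronic energy, it is the slowest step of this chain. The slowest step of this chain is not its highest point: step 2 has the largest barrier, and the highest point is the saddle point of step 1.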